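`CC(C)(C)/[CH:2]=[CH:6]/[CH2:1][SiH3:3]>>CC(C)(C)[C@H:2]([CH:6]=[CH2:1])[SiH3:3]`

`FC(F)(F)c1ccc(/[CH:2]=[CH:6]/[CH2:1][SiH3:3])cc1>>FC(F)(F)c1ccc([C@@H:2]([CH:6]=[CH2:1])[SiH3:3])cc1`

Each of the two reactions drawn here, read from left to right, is a 1,3-silyl shift of an allylsilane.

The single change between the two structures is the group on C2: a tert-butyl group in the tert-butyl member and a para-substituted phenyl ring, bearing a trifluoromethyl group, in the 4-(trifluoromethyl)phenyl member. The rest of the two reactants is identical. Each holds a chain of three carbons, C2, C6 and C1, with a double bond drawn trans between C2 and C6. The methylene carbon C1 carries a silyl group, whose silicon atom is Si3.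

Both reactions make the same bond changes. The Si3-C1 bond breaks and the Si3-C2 bond forms. In the drawing, C1-C6 rises to a double bond and C6-C2 drops to a single bond.

The varied group therefore stands directly on a reacting atom, C2, the carbon that gains the bond to silicon. The tert-butyl group is joined to C2 through its quaternary carbon and the aryl group through a ring carbon, with the trifluoromethyl group on the ring position opposite.

Each product has a vinyl group, made up of C6 and the methylene end C1. This vinyl group is attached to C2, which also bears hydrogen, the silyl group and the varied group, and is drawn as a stereocentre.

The energies at both levels rest on the geometries optimised at B3LYP-D3(BJ)/def2-SVP; the numbers compared are electronic energies in the gas phase; no lower barrier is named where the two lie within 1.0 kcal/mol; both members' barriers are counted from the reactant at its lowest located minimum.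

The tert-butyl member's barrier stands at 52.0 kcal/mol and the 4-(trifluoromethyl)phenyl member's at 47.5 kcal/mol at B3LYP-D3(BJ)/def2-SVP: the 4-(trifluoromethyl)phenyl member has the lower barrier, by 4.5 kcal/mol.

At B3LYP-D3(BJ)/def2-TZVP one finds a barrier of 50.7 kcal/mol for the tert-butyl member and of 46.2 kcal/mol for the 4-(trifluoromethyl)phenyl member; the gap is 4.5 kcal/mol, and the lower barrier is the 4-(trifluoromethyl)phenyl member's.

With the change of level the tert-butyl member's barrier moves by -1.3 kcal/mol and the 4-(trifluoromethyl)phenyl member's by -1.3 kcal/mol; the gap, the 4-(trifluoromethyl)phenyl member's barrier less the tert-butyl member's, stays at -4.5 kcal/mol: unchanged to the tenth.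

Over 257 counted pairs, made of 198 reactions of this class, barriers move by 1.3 kcal/mol in the median, gaps by 0.1 kcal/mol, each taken without its sign; in eight of ten pairs the gap moves by 0.4 kcal/mol at most; the order that is called at B3LYP-D3(BJ)/def2-SVP, in 166 pairs, stands at B3LYP-D3(BJ)/def2-TZVP in 157, is turned round in none and is too close to call in 9; the class's count takes in this pair too.

For a further pair of this class, the gap at B3LYP-D3(BJ)/def2-SVP stands for the gap at B3LYP-D3(BJ)/def2-TZVP, give or take 0.4 kcal/mol in eight cases of ten; the barriers themselves move at least twice as far: 1.3 kcal/mol in the median against 0.1 kcal/mol; what is counted is what the change of level does to a pair's gap, not the error of either level.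

This pair's gap moves by 0.0 kcal/mol, within the allowance of 0.4 kcal/mol; the order of the two holds, with the 4-(trifluoromethyl)phenyl member the lower at B3LYP-D3(BJ)/def2-SVP as at B3LYP-D3(BJ)/def2-TZVP.

How often such an estimate holds was counted on some computed cases of the class; for further cases it may hold less often.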